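`[H]/N=[C:6](C)\[N+:4](=[CH:7]\C)[CH-:5]C`

A methyl group sits on each of C5, C6 and C7 in `[H]/N=[C:6](C)\[N+:4](=[CH:7]\C)[CH-:5]C>>[H]/N=[C:6](/C)[CH:5](C)/[N:4]=[CH:7]\C`; C5 and C7 each carry one hydrogen as well, and C6 carries a doubly bonded nitrogen with its own hydrogen. The steps of one class all share one pattern of changing bonds between the same elements; in this step a carbon-carbon bond forms and a carbon-nitrogen bond breaks; the members are steps that start from one molecule, taken from a public data set and computed anew. Of a structure only the changing bonds, and which of them have an atom in common, decide on membership; 10 non-hydrogen atoms is the largest member's size. The reactant is an azomethine ylide, neutral overall: N4 bears a formal positive charge and a double bond to C7, and its neighbour C5 bears a formal negative charge. The third neighbour of N4 is C6, the carbon of an imine group, held by a single bond. The C6-N4 bond breaks and the C5-C6 bond forms, so C6, with its methyl group and its imine nitrogen, changes its point of attachment from N4 to C5. At the saddle point C5, C6 and N4 form a three-membered ring, and C7 lies outside it. What is new in the product is the C5-C6 bond: C5 is now a saturated carbon bearing C6, N4, a methyl group and a hydrogen, N4 is a neutral imine nitrogen with C5 and C7 as its neighbours, and neither atom bears a formal charge. Counted from the minimum at the reactant end of the path: electronic energies, gas phase, geometries from B3LYP-D3(BJ)/def2-SVP throughout. The barrier of this step: 24.9 kcal/mol at B3LYP-D3(BJ)/def2-SVP; 24.0 kcal/mol at ωB97M-V/def2-TZVP; the move, -0.9 kcal/mol. Among the 155 steps of its class computed alike the median move is +0.3 kcal/mol; between -5.1 kcal/mol and +6.3 kcal/mol lie eight of ten: this step lies inside that span. The class's median move is small, +0.3 kcal/mol, so it is the allowance that counts; for a next step of this class computed alike, add the class's median to its barrier at B3LYP-D3(BJ)/def2-SVP and allow 6.0 kcal/mol either way for the barrier at ωB97M-V/def2-TZVP: eight of ten or more of the counted steps lay inside. This step's own barriers, 24.9 kcal/mol at B3LYP-D3(BJ)/def2-SVP and 24.0 kcal/mol at ωB97M-V/def2-TZVP, differ by 0.9 kcal/mol; the sum with the median, 25.2 kcal/mol, is 1.2 kcal/mol off, within the allowance; for this one step adding the median widens the miss. This step belongs to the 155 steps counted.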